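Start from the drawing and nothing else: `CC[S@:2](=O)[O:6][CH2:5][C:1]#[C:3]c1cccc(OC)c1>>CC[S:2](=O)(=[O:6])[C:3](c1cccc(OC)c1)=[C:1]=[CH2:5]`. S2 carries an ethyl group and a doubly bonded oxygen, and it reaches the methylene carbon C5 through O6. C5 stands on the alkyne at C1, and the far alkyne carbon C3 bears an aryl ring with a methoxy group in the meta position. The step drawn here, read from left to right, is a [2,3] rearrangement of a propargyl sulfinate to an allenyl sulfone.

What must change? In the product S2 sits on C3 and O6 has parted from C5: C3-S2 forms and C5-O6 breaks. C1-C5 rises to a double bond, O6-S2 rises to a double bond, and the triple bond C3-C1 drops to a double bond. At the transition state the reacting atoms S2, O6, C5, C1 and C3 form a ring of five atoms. Nothing in the drawing tells how far each of the two bonds has travelled at that point, so that has to be asked.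

What do the bonds look like there? The optimised saddle point has 1.96 Å for C3-S2 and 1.60 Å for C5-O6 at the transition state. The breaking bond starts from C5-O6 at 1.43 Å at the reactant end of the path, and the new bond ends with C3-S2 at 1.83 Å at the product end of the path.

These are two different bonds, though, each on its own scale. How far has each one come? By bond order is meant the Wiberg bond order in the IAO basis, by charge the IAO charge, at B3LYP-D3(BJ)/def2-SVP. C3-S2 stands at 82% of its change in bond order at the transition state, and C5-O6 stands at 25% of its change in bond order. At the transition state, C5-O6 is less advanced than C3-S2. Where, then, does the saddle point lie between the two ends? The saddle point is central, and on average the two forming and breaking bonds stand at 53% of their change in bond order at the transition state.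

Does charge move between the two ends of the new bond? The calculation sets S2 with a charge of 1.22 e at the reactant end of the path beside S2 with a charge of 1.64 e at the transition state. On the other end it sets C3 with a charge of -0.04 e at the reactant end of the path beside C3 with a charge of -0.19 e at the transition state.

What motion runs through this point? The structure has a single imaginary frequency of 157i cm-1, and of the stretching of the two forming and breaking bonds in the imaginary mode, C5-O6 makes up 54%.

Only now comes the cost. Here the level is ωB97M-V/def2-TZVP//B3LYP-D3(BJ)/def2-SVP in the gas phase, energies are told in electronic energy and a barrier is measured from the reactant at its lowest located minimum, save where something else is named. How high is the saddle point, and how much hangs on the method? In the calculation, the barrier in electronic energy above the reactant at its lowest located minimum in the gas phase, always with the saddle point and the minima on both sides as optimised at B3LYP-D3(BJ)/def2-SVP, comes to 33.6 kcal/mol at B3LYP-D3(BJ)/def2-SVP, 31.6 kcal/mol at B3LYP-D3(BJ)/6-31G(d), 36.0 kcal/mol at M06-2X/6-311+G(d,p), 35.5 kcal/mol at M06-2X/6-31G(d) and 28.3 kcal/mol at ωB97M-V/def2-TZVP. Does a continuum medium change the height? The barrier, counted from the reactant at its lowest located minimum, falls by 3.5 kcal/mol on the way from the gas phase into the SMD (solvation model based on density) continuum model of acetonitrile, at B3LYP-D3(BJ)/def2-SVP, in electronic energy.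

Where does the step end? The path closes with a -11.2 kcal/mol reaction energy at ωB97M-V/def2-TZVP//B3LYP-D3(BJ)/def2-SVP in the gas phase, in electronic energy, between the reactant and the product, each at its lowest located minimum.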